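`[H]/N=C1\O[C:3](C)(C)[CH:6]1[C-:7]=[NH2+:8]`

Two methyl groups and the ring oxygen sit on C3, and one hydrogen, C7 and a ring carbon bearing an imino group sit on C6, in the step `[H]/N=C1\O[C:3](C)(C)[CH:6]1[C-:7]=[NH2+:8]>>[H]/N=C1\O[C:3](C)(C)[C:7]([NH2:8])=[CH:6]1`. In this step a carbon-carbon bond forms, a carbon-carbon bond breaks, a carbon-carbon single bond becomes a double bond and a carbon-nitrogen double bond becomes a single bond; the steps of its class, steps that start from one molecule, taken from a public data set and computed anew, all share this pattern of bonds between the same elements. Of a structure only the changing bonds, and which of them have an atom in common, decide on membership; 10 non-hydrogen atoms is the largest member's size.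

What is the reactant? It is a four-membered ring of one oxygen and three carbons. The oxygen links C3 to the imino-bearing carbon, and C6 links that same carbon to C3.

What stands outside the ring? C7 is attached to C6, carries a formal negative charge and has no hydrogen. It is double-bonded to N8, which carries two hydrogens and a formal positive charge.

Which bonds change? C3-C6 breaks and C3-C7 forms: C3, with its oxygen and two methyl groups, shifts from C6 to the neighbouring C7. C7-N8 drops to a single bond, and C7-C6 rises to a double bond.

What is new in the product? It is a neutral five-membered ring of one oxygen and four carbons. C7 now stands in the ring between C3 and C6 and bears an amino group at N8.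

Counted from the minimum at the reactant end of the path: electronic energies, gas phase, geometries from B3LYP-D3(BJ)/def2-SVP throughout. 36.5 kcal/mol at B3LYP/def2-SVP, 36.4 kcal/mol at B3LYP-D3(BJ)/def2-SVP: this step's barrier moves by -0.1 kcal/mol between the two. The class's own record, 137 steps computed alike: a median move of +0.2 kcal/mol, eight of ten from -0.4 kcal/mol to +0.6 kcal/mol: this step lies inside that span. A small median move, +0.2 kcal/mol: the allowance is what to mind; what carries over to a next step computed alike is the barrier at B3LYP/def2-SVP plus the class's median, with an allowance of 0.6 kcal/mol, as an estimate of the barrier at B3LYP-D3(BJ)/def2-SVP: the sum lay that near in eight of ten or more of the steps counted. With nothing added this step's barriers at B3LYP/def2-SVP and at B3LYP-D3(BJ)/def2-SVP lie 0.1 kcal/mol apart; adding the median gives 36.7 kcal/mol and leaves 0.3 kcal/mol: within the allowance; for this one step adding the median widens the miss. The 137 steps counted include this step.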